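`Cl[c:3]1o[cH:6][cH:8][cH:5]1.O=C[C:9](Cl)=[CH2:2]>>O=C[C@@:9]1(Cl)[C@H:6]2O[C@:3](Cl)([CH:5]=[CH:8]2)[CH2:2]1`

`CC[c:3]1o[cH:6][cH:8][cH:5]1.O=C[C:9](Cl)=[CH2:2]>>CC[C@:3]12O[C@H:6]([CH:8]=[CH:5]1)[C@@:9](Cl)(C=O)[CH2:2]2`

Read from left to right, both reactions drawn here are of one class: each is a Diels-Alder reaction.

The dienophile is the same in the chloro member and the ethyl member: propenal with a chlorine atom on C9, which also bears the formyl group, and with C2 as its methylene end. The diene in each is a furan ring, in which the ring oxygen links C3 to C6 and the carbon chain runs C3, C5, C8, C6. In both reactions two bonds form, C3-C2 and C6-C9, and these join the two molecules into a new ring of six carbon atoms. No bond breaks outright: C3-C5, C8-C6 and C2-C9 drop to single bonds, and C5-C8 rises to a double bond. The one group that differs sits on C3, an atom that gains a bond: a chlorine atom in the chloro member, an ethyl group in the ethyl member. Each product is a bicyclic ether: the six-membered carbon ring carries the former furan oxygen as a bridge between C3 and C6. C3 keeps its chlorine atom or ethyl group at the bridgehead, C6 has a hydrogen atom, C9 holds the chlorine atom and the formyl group, and C2 is a methylene unit between C3 and C9.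

For either member a barrier is the height above the separated molecules; no lower barrier is named where the two lie within 1.0 kcal/mol; electronic energy and the gas phase hold for every barrier here; one set of geometries, from B3LYP-D3(BJ)/def2-SVP, serves both levels. At M06-2X/def2-TZVP the calculation gives 17.7 kcal/mol for the chloro member and 16.2 kcal/mol for the ethyl member, a gap of 1.5 kcal/mol with the ethyl member as the lower. At ωB97M-V/def2-TZVP the barrier is 17.6 kcal/mol for the chloro member and 16.2 kcal/mol for the ethyl member; the ethyl member's is the lower by 1.4 kcal/mol. Set against M06-2X/def2-TZVP, ωB97M-V/def2-TZVP moves the chloro member's barrier by -0.1 kcal/mol and the ethyl member's by 0.0 kcal/mol; with its sign, as the ethyl member's barrier less the chloro member's, the gap reads -1.5 kcal/mol and then -1.4 kcal/mol: a move of 0.1 kcal/mol. Across 3,577 counted pairs of 3,821 reactions in this class, 0.8 kcal/mol is the median size of a barrier's move and 0.2 kcal/mol that of a gap's; eight of ten gaps move by 0.3 kcal/mol or less; 1,957 of the pairs have a gap that is called at M06-2X/def2-TZVP: at ωB97M-V/def2-TZVP the order is kept in 1,832 of these, turned round in none and too close to call in 125; the count holds this pair too. If a further pair of this class is in question, the gap at M06-2X/def2-TZVP carries over to ωB97M-V/def2-TZVP as it is, within 0.3 kcal/mol in eight cases of ten; against a gap's 0.2 kcal/mol, a barrier's own median move is 0.8 kcal/mol: twice as much or more; how true either level is lies outside these numbers. With 0.1 kcal/mol, the move of this pair's gap lies within the 0.3 kcal/mol that eight of ten keep; the pair's order holds: the ethyl member has the lower barrier at M06-2X/def2-TZVP and at ωB97M-V/def2-TZVP.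

How often such an estimate holds was counted on some computed cases of the class; for further cases it may hold less often.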